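The bonds to be made and broken are read from the labelled atoms of the reaction `c1cc([C:5](COC/[CH:8]=[CH:7]/[CH:9]=[CH2:4])=[CH2:1])co1>>c1cc([C@@:5]23COC[C@H:8]2[CH:7]=[CH:9][CH2:4][CH2:1]3)co1`. As drawn, from left to right, this step is an intramolecular Diels-Alder reaction. Two new bonds are needed, C4-C1 and C8-C5, each joining carbon atoms that are unbonded in the reactant. No bond breaks outright, and four bonds change order. C1-C5 drops to a single bond, C7-C8 drops to a single bond, C4-C9 drops to a single bond, and C9-C7 rises to a double bond.

The reactant `[CH2:4]=[CH:9]/[CH:7]=[CH:8]/COC[C:5](=[CH2:1])c1ccoc1` is one open chain that holds both reacting units. C8, C7, C9 and C4 form a conjugated diene, with double bonds at C7-C8 and C4-C9 joined through the single bond C9-C7. C4 is a terminal methylene carbon, C7 and C9 each bear one hydrogen, and C8 bears one hydrogen and the tether. C1 and C5 make up the other unit, a double bond in which C1 is a terminal methylene carbon and C5 bears no hydrogen. C5 carries a furan ring, bonded through the ring carbon one atom removed from the ring oxygen, and the tether, a chain of methylene, ether oxygen and methylene that ends at C8.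

The product `[CH:9]1=[CH:7][C@@H:8]2COC[C@@:5]2(c2ccoc2)[CH2:1][CH2:4]1` holds a new ring of six carbon atoms, C1, C4, C9, C7, C8 and C5, with its one double bond at C9-C7. The tether and the new bond C8-C5 close another ring of five atoms, one of them oxygen, and the two rings share C8-C5. C5 now bears four carbon substituents, one of them the furan ring, C8 bears one hydrogen, and C1 and C4 are methylene groups.

Both barriers are electronic energies in the gas phase, counted from the reactant at its lowest located minimum, on geometries from B3LYP-D3(BJ)/def2-SVP. Between B3LYP-D3(BJ)/def2-SVP and ωB97M-V/def2-TZVP this step's barrier moves by +4.9 kcal/mol: from 20.7 kcal/mol to 25.6 kcal/mol. Eight of ten of the 329 steps of its class computed alike show a move between +4.1 kcal/mol and +6.1 kcal/mol, with a median of +5.0 kcal/mol: this step lies inside that span. The barrier at B3LYP-D3(BJ)/def2-SVP with the class's median added came within 1.1 kcal/mol of the barrier at ωB97M-V/def2-TZVP in eight of ten or more of these steps: allow for as much on a next step of the class. This step's own sum, 25.7 kcal/mol, misses its barrier at ωB97M-V/def2-TZVP by 0.1 kcal/mol: within the allowance.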